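One bond has to be made and one has to be broken in `CC(=O)OC[C:8]#[C:3][CH2:7][O:6][CH:5]=[CH2:9]>>CC(=O)OC[C:8]([CH2:9][CH:5]=[O:6])=[C:3]=[CH2:7]`. C9-C8 forms. O6-C7 breaks. The step drawn here, read from left to right, is a propargyl Claisen-type [3,3]-sigmatropic rearrangement to an allene.

What is the starting molecule? It is an alkyne with a substituent on each end of the triple bond between C8 and C3. C3 carries C7, a methylene group joined to O6. O6 carries a vinyl group, with C5 as the carbon on the oxygen and C9 as the terminal methylene end. C8 carries a methylene group that bears the acetate ester through its oxygen. The reactant is thus a vinyl ether at one propargylic position and an acetate ester at the other.

What does it become? The product is an allene, with C8, C3 and C7 as its three carbons in a row. C7 is now a terminal methylene end, and C3 carries nothing beyond its two double bonds. C8 bears two groups: the same acetate-bearing methylene group, and C9, now a methylene group attached to C5. C5 and O6 make up an aldehyde group, with one hydrogen on C5.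

Which other bonds change between these two structures? There are four, and each changes by order alone. C5-O6 rises to a double bond. C7-C3 rises to a double bond. C9-C5 drops to a single bond. C3-C8 drops from a triple to a double bond.

Which atoms take part? The chain of reacting atoms runs C8, C3, C7, O6, C5, C9. At the saddle point these reacting atoms form a ring of six atoms, closed by the forming bond C9-C8.

What does the step bear at those atoms? C7 and C9 each bear two hydrogens, and C5 bears one. C3 and O6 bear none. The one group other than hydrogen sits on C8, the carbon that receives the new bond: the methylene group with the acetate ester on it. None of the bonds of that ester group stands among those that change.

How far a bond has come means the share that it has made of its change in Wiberg bond order between the path's two ends; energies are electronic, at B3LYP-D3(BJ)/def2-SVP, in the gas phase, counted from the minimum at the reactant end of the path. 27.4 kcal/mol is the barrier, -22.7 kcal/mol the reaction energy. The saddle point has C9-C8 at 2.11 Å (bond order 0.38) and O6-C7 at 1.72 Å (bond order 0.58). There the two forming and breaking bonds have come 39% of their way on the mean; in its class, 120 steps computed alike, the median is 38% and eight of ten lie between 32% and 41%: this step lies inside that span. Up to a reaction energy of -24.9 kcal/mol, their median, these steps make up the more downhill half, with saddle points at a median of 37%; the other half at 40%: in this class the bonds have come less far at the saddle points of the more downhill steps; this step is of the less downhill half. Taken class by class, 87 classes computed alike: the classes' saddle points lie at a median of 27% in the third with the most downhill median reaction energies (-107.9 kcal/mol to -31.5 kcal/mol), 39% in the middle third, 51% in the third at the uphill end (-9.5 kcal/mol to +39.7 kcal/mol); this step's class, at -24.9 kcal/mol, belongs to the middle third; for related steps textbooks know this direction, the more downhill the earlier the saddle point, as the Hammond postulate.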